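`C/[N+:8]([O-:3])=[CH:9]/C#N.CS(=O)(=O)[C:4]#[N:6]`

The bonds to sort out are C9-N6 and O3-C4, both new on the right of `C/[N+:8]([O-:3])=[CH:9]/C#N.CS(=O)(=O)[C:4]#[N:6]>>CS(=O)(=O)[C:4]1=[N:6][C@@H:9](C#N)[N:8](C)[O:3]1`. The step drawn here, read from left to right, is a 1,3-dipolar cycloaddition of a nitrone to a nitrile. Left side, the nitrone: N8 carries a methyl group and a formal plus charge, and it is bonded to O3, which has the formal minus charge. N8 is double-bonded to C9, and C9 holds one hydrogen and a cyano group. Other partner, the nitrile: C4 is triple-bonded to N6, and C4 also holds a methylsulfonyl group, whose sulfur bears two oxo oxygens and a methyl group. Right side, one molecule with a five-membered ring: reading round, O3, C4, N6, C9, N8, with N8 bonded back to O3. No bond breaks outright as drawn. C9-N8 drops to a single bond. N6-C4, triple on the left, is the double bond of the ring. The formal charges of N8 and O3 are absent on the right, where the product is drawn neutral. C9 is a stereocentre in the product, drawn as one enantiomer, with N6, N8, the hydrogen and the cyano group around it. Electronic energies in the gas phase are used throughout; only the level of the energy changes: the geometries are those of B3LYP-D3(BJ)/def2-SVP; by reaction energy is meant the difference between the separate, relaxed molecules of the two sides. From B3LYP/def2-SVP to B3LYP-D3(BJ)/def2-SVP this step's reaction energy goes from -20.3 kcal/mol to -26.2 kcal/mol: a shift of -5.9 kcal/mol. Among the 67 steps counted for this class, the median shift is -5.8 kcal/mol and eight of ten fall between -6.9 kcal/mol and -4.8 kcal/mol; this step is among those counted and lies inside that span. For a further step in this class, the estimate of the reaction energy at B3LYP-D3(BJ)/def2-SVP is the value at B3LYP/def2-SVP less 5.8 kcal/mol, allowing 1.1 kcal/mol, as far as that span reaches from the median; that margin is on the change of level alone. For this step the rule yields -20.3 kcal/mol less 5.8 kcal/mol, that is -26.1 kcal/mol, against -26.2 kcal/mol at B3LYP-D3(BJ)/def2-SVP, a gap of 0.1 kcal/mol, inside the margin.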